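The bonds to be made and broken can be read by their atom labels from `Clc1cccc(-c2cccc[n:8]2)c1.C[C:9](=[O:4])[O:2][OH:1]>>Clc1cccc(-c2cccc[n+:8]2[O-:1])c1.C[C:9]([OH:4])=[O:2]`. As drawn, from left to right, this step is an oxidation of a pyridine at nitrogen to its N-oxide by a peracid. N8-O1 and H1-O4 form, while O1-H1 and O1-O2 break. The nitrogen partner is a pyridine, a six-membered ring in which N8 carries no hydrogen and has two ring carbons as neighbours. One of those neighbours bears a chlorophenyl group, with the chlorine meta to the link between the two rings. The oxidant is peracetic acid. Its C9 carries a methyl group, a double bond to O4 and a single bond to O2, and O2 is joined to O1, the end of the chain, which holds H1. O1 is the oxygen that passes to nitrogen: it leaves O2 and ends up bonded to N8 alone. In the N-oxide, N8 carries a formal positive charge and O1 a formal negative charge. H1 leaves O1 and passes to O4, the oxygen drawn as the carbonyl oxygen of the peracid. The second product is acetic acid. On that side of the drawing the two oxygens at C9 trade roles: O2-C9 rises to a double bond, and C9-O4 drops to a single bond, with O4 now holding the former H1. The zero of every barrier is the separated molecules; the barriers told here are electronic energies, all at B3LYP-D3(BJ)/def2-SVP; a solvent model enters by single points alone, on the geometries optimised in the gas phase. For this step a barrier of 6.3 kcal/mol in a conductor-like polarizable continuum model of acetonitrile stands beside one of 8.2 kcal/mol in the SMD (solvation model based on density) continuum model of acetonitrile: a change of +1.9 kcal/mol. In the class as counted, 55 steps, eight of ten shifts lie from +0.9 kcal/mol to +1.7 kcal/mol, around a median of +1.4 kcal/mol; this step, itself counted, lies above that span. For a further step that belongs to this class, the barrier in the conductor-like model of acetonitrile plus 1.4 kcal/mol serves as the estimate of the one in the SMD model of acetonitrile, plus or minus 0.5 kcal/mol, the farthest that the span runs from its median; the margin takes up the spread of the shift: how near a continuum model comes to a real solvent is another matter. This step's barrier by the rule is 6.3 kcal/mol plus 1.4 kcal/mol, which is 7.7 kcal/mol; in the SMD model of acetonitrile the calculation finds 8.2 kcal/mol, and that leaves 0.5 kcal/mol, inside the margin; had nothing been added, 1.9 kcal/mol would lie between the two; the margin goes by the span's longer side, so a step past the end that lies nearer the median may still be inside it. On the same geometries the more reliable ωB97M-V/def2-TZVP puts this step's gas-phase barrier 11.9 kcal/mol higher than B3LYP-D3(BJ)/def2-SVP does.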